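Question: for the loss of formic acid from `CC(=O)OCCOC=O`, how high is the barrier at each of three levels of theory applied to one set of optimised structures?

Answer. Begin with the labelled reactant, `CC(=O)O[CH2:7][CH2:6][O:5][CH:8]=[O:4]`. A chain of two carbon atoms, C7 and C6, carries an oxygen substituent at each end. C7 bears the acetate group and the hydrogen H7. C6 is a methylene carbon bonded to O5, the ester oxygen of the formate group. O5 is bonded to the formyl carbon C8, and C8 carries the carbonyl oxygen O4. The products are `C=COC(C)=O` and `O=CO`.

Comparing the two sides shows which bonds must change. H7-C7 breaks and H7-O4 forms, so the hydrogen passes from carbon to the carbonyl oxygen. C6-O5 breaks, which releases the formate part as the acid. C7-C6 rises to a double bond and gives the vinyl group of the ester product. Within the formate, O5-C8 rises to a double bond, while C8-O4 drops to a single bond. At the saddle point the reacting atoms H7, C7, C6, O5, C8 and O4 form a ring of six atoms. The acetate group on C7 takes no part in these changes and appears unchanged in the vinyl ester.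

The saddle point and the minima on both sides were optimised at B3LYP-D3(BJ)/def2-SVP in the gas phase; every other level enters as a single point on those structures. What does the climb to the saddle point cost at each level? What does the whole step cost? How does each of the other levels shift the barrier against the level of the geometries?

A convention comes before any energy: what follows is electronic energy at B3LYP-D3(BJ)/def2-SVP in the gas phase wherever nothing else is named, with each barrier counted from the reactant at its lowest located minimum.

For the barriers, on the geometries optimised at B3LYP-D3(BJ)/def2-SVP, the saddle point's and those of the minima on both sides, the barrier in electronic energy above the reactant at its lowest located minimum in the gas phase comes to 52.8 kcal/mol at B3LYP-D3(BJ)/def2-SVP, 59.5 kcal/mol at M06-2X/6-311+G(d,p) and 57.7 kcal/mol at ωB97X-D/def2-SVP.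

Now the reaction energies. The level of the geometries yields a reaction energy in electronic energy between the separate, relaxed molecules of the two sides at B3LYP-D3(BJ)/def2-SVP in the gas phase that comes to 19.5 kcal/mol. The next level returns a reaction energy in electronic energy between the separate, relaxed molecules of the two sides at M06-2X/6-311+G(d,p)//B3LYP-D3(BJ)/def2-SVP in the gas phase that comes to 18.3 kcal/mol. The remaining level has a reaction energy in electronic energy between the separate, relaxed molecules of the two sides at ωB97X-D/def2-SVP//B3LYP-D3(BJ)/def2-SVP in the gas phase that comes to 20.9 kcal/mol.

Then the shifts, in the same order of levels. Going from B3LYP-D3(BJ)/def2-SVP to M06-2X/6-311+G(d,p)//B3LYP-D3(BJ)/def2-SVP, in electronic energy in the gas phase, raises the barrier, counted from the reactant at its lowest located minimum, by 6.7 kcal/mol. Going from B3LYP-D3(BJ)/def2-SVP to ωB97X-D/def2-SVP//B3LYP-D3(BJ)/def2-SVP, in electronic energy in the gas phase, raises the barrier, counted from the reactant at its lowest located minimum, by 4.9 kcal/mol.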